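A: On seeing `[C:7]([O:9][C@H:1]([C@H:2]([C@H]1O[C@@H]1C)O)/C=C/c1cccc(OC)c1CO)(C)=[O:3]>>C[C@@H]1[C@@H](/[C:2](O)=[CH:1]\C=C\c2cccc(c2CO)OC)O1.[O:9]=[C:7]([OH:3])C`, the forecaster thought that the carbonyl oxygen O3 would reach back and pull H2 off C2.

B: What does the drawing itself commit us to?

A: In kind, the step is a loss of acetic acid from an acetate. O3-H2 forms, while C1-O9 and C2-H2 break. C7-O3 turns into a single bond, and both O9-C7 and C1-C2 rise to double bonds.

B: What did the forecaster make of C1?

A: The forecaster pictured a transition state like an ion pair. It expected a partly cationic C1 beside an acetate-like fragment.

B: Would anything around C1 help?

A: The forecaster argued that the vinyl group and the methoxy-bearing arene should spread that charge. That should lower the barrier, and it should let C1-O9 stretch further.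

B: What pushes the other way?

A: The forecaster reasoned that the hydroxyl and the epoxide ring would slightly oppose cation formation at C1. It judged that charge separation would be costly in the gas phase. It assumed a weak contact from the hydroxyl to the acetate in the reactant, and it expected that contact to be partly lost at the saddle point.

B: And the proton?

A: The forecaster expected H2 to be in flight and closer to O3 than to C2. It reasoned that the basic carbonyl oxygen would take up the proton as the acetate-like fragment gained charge.

B: Now the calculation. What is the barrier?

A: The source of the geometries and energies is OrbMol v2, a neural network potential. The potential imitates ωB97M-V with def2-TZVPD. Every electronic energy holds a correction from a small network trained on like steps at the potential's target DFT level. Counting starts at the path's first minimum, with gas-phase electronic energy. This step has a barrier of 46.8 kcal/mol. The blind guess of 41.0 kcal/mol for the barrier lies 5.8 kcal/mol under the calculated value. A single starting conformer stands behind the barrier.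

B: And the overall energy change?

A: The calculation gives a 2.0 kcal/mol reaction energy between the path's two minima, the products lying together as one complex.

B: How does C1-O9 look?

A: The optimised structures show a C1-O9 length of 1.45 Å at the reactant end of the path and C1-O9 at 2.22 Å at the saddle point. The forecast of 2.20 Å for C1-O9 is 0.02 Å shorter than the calculated value.

B: What about C7-O3, O9-C7 and C1-C2?

A: Bond orders are Wiberg's, by GFN2-xTB. The saddle point carries C7-O3 with a bond order of 1.39 at the saddle, O9-C7 with a bond order of 1.53 and C1-C2 with a bond order of 1.26. The breaking bond appears there as C1-O9 with a bond order of 0.18.

B: Where does that leave H2?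

A: Its two partners appear as C2-H2 with a bond order of 0.55 and O3-H2 with a bond order of 0.27. In the geometries, the bond to carbon shows C2-H2 of length 1.09 Å at the path's start and C2-H2 at 1.23 Å at the transition state. The new bond shows O3-H2 measuring 0.98 Å in the path's last minimum and O3-H2 at 1.44 Å at the saddle point. The forecast of 1.30 Å for O3-H2 is 0.14 Å shorter than the calculated value. The guess that H2 would be closer to O3 than to C2 at the saddle point did not hold. Electronic energies contain no zero-point energy, and a hydrogen moves in this step.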